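`C=CC[N+:9](=[CH2:8])[O-:3].N#C/[CH:4]=[CH:6]/C#N`

C8-C4 and O3-C6 are the bonds to look for in this step, and C8-N9 and C4-C6 are the ones to watch: `C=CC[N+:9](=[CH2:8])[O-:3].N#C/[CH:4]=[CH:6]/C#N>>C=CC[N:9]1[CH2:8][C@H:4](C#N)[C@@H:6](C#N)[O:3]1`. As drawn, from left to right, this step is a 1,3-dipolar cycloaddition of a nitrone to an alkene. The left side holds two molecules. In the nitrone, N9 bears a formal positive charge and an allyl group, a double bond joins it to the methylene carbon C8, and a single bond joins it to O3, which bears a formal negative charge. In the alkene, a double bond joins C4 and C6, and each of these carbons bears one hydrogen and one cyano group, the two cyano groups drawn trans across that double bond. C4 and C6 carry the same groups, so on the left they differ by their labels alone. The right side holds one molecule, a five-membered ring of N9, C8, C4, C6 and O3. C8-C4 forms between the methylene carbon and one alkene carbon. O3-C6 forms between the oxygen and the other alkene carbon. C8-N9 drops to a single bond. C4-C6 drops to a single bond. Both formal charges of the nitrone are gone from the drawing of the product. That drawing gives C4 and C6 each a defined configuration. Each reaction energy is the difference between the separate, relaxed molecules of the two sides: what the product side has, less what the reactant side has; the geometries, the harmonic frequencies and the energies all come from one level, B3LYP-D3(BJ)/def2-SVP in the gas phase; the class is one in which two molecules become one. This step's reaction energy: -26.5 kcal/mol in electronic energy, -22.5 kcal/mol with zero-point energy; the correction is +4.0 kcal/mol. Every vibration keeps some energy even at absolute zero, its zero-point energy; where two molecules join, part of their translation and rotation turns into new vibrations, which add to the product side's zero-point energy. Leaving the class aside and counting all 22,029 computed steps in which two molecules become one, none larger than 28 non-hydrogen atoms, the median correction is +4.5 kcal/mol, four in five from +3.4 kcal/mol to +5.6 kcal/mol; for a similar step of a class not counted here: add 4.5 kcal/mol to its electronic reaction energy; margin 1.1 kcal/mol. That count is mostly of cycloadditions, though, and a whole class of any kind can lie outside its margin. Among 494 counted steps of this class the median correction is +4.2 kcal/mol; +3.6 kcal/mol to +4.7 kcal/mol holds four in five; this step lies inside that range. With the class known, add 4.2 kcal/mol to a further step's electronic reaction energy to get the one with zero-point energy, with a margin of 0.6 kcal/mol, as far as that range reaches from the median; the margins told here describe the correction's spread, not the reaction energy's accuracy. The coarser rule, worked on this step, gives -22.0 kcal/mol where the calculation has -22.5 kcal/mol: 0.5 kcal/mol apart, inside the coarser rule's margin of 1.1 kcal/mol. With the class's median instead, -26.5 kcal/mol plus 4.2 kcal/mol makes -22.3 kcal/mol, 0.2 kcal/mol away from the computed -22.5 kcal/mol, inside the class's margin of 0.6 kcal/mol; here the class's rule comes nearer.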